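Student: How far apart do two kinds of calculation put the barrier of this step, and what do I allow on the next step of its class?

Tutor: Begin with the groups on the reacting atoms in `[CH:8]#[N+:2][CH2-:6].COC(C[C:5]#[CH:9])OC>>COC(C[C:5]1=[CH:9][CH:8]=[N:2][CH2:6]1)OC`. As drawn, from left to right, this step is a 1,3-dipolar cycloaddition of a nitrile ylide to an alkyne. In the ylide `[CH:8]#[N+:2][CH2-:6]`, N2 stands between two carbons and holds the formal positive charge. C8 carries one hydrogen and is triple-bonded to N2, while C6 is a methylene end with the formal negative charge. In the alkyne `[CH:9]#[C:5]CC(OC)OC`, C9 is the terminal carbon with its hydrogen. C5 is the inner carbon, and it carries a methylene group attached to a carbon with two methoxy groups. Two bonds form: C8-C9 joins the hydrogen-bearing end of the ylide to the terminal carbon of the alkyne, and C6-C5 joins the methylene end to the inner carbon. C9-C5, a triple bond in the alkyne, is a double bond in the product. The product `COC(C[C:5]1=[CH:9][CH:8]=[N:2][CH2:6]1)OC` has a new five-membered ring, in which C8 is doubly bonded to N2 and C6 is a ring methylene between N2 and C5.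

Barriers from the separated molecules, in electronic energy, in the gas phase, on geometries optimised at B3LYP-D3(BJ)/def2-SVP. This step's barrier is 12.6 kcal/mol at B3LYP/def2-SVP and 7.4 kcal/mol at B3LYP-D3(BJ)/def2-SVP: it moves by -5.2 kcal/mol. Its class, 143 steps computed alike, has a median of -6.3 kcal/mol for that change, with eight of ten from -9.1 kcal/mol to -5.2 kcal/mol: this step lies at the upper edge of that span. To estimate the barrier at B3LYP-D3(BJ)/def2-SVP of a next step computed alike, take its barrier at B3LYP/def2-SVP, add the median of the class and keep 2.8 kcal/mol as allowance; eight of ten or more of the counted steps lay inside. This step itself: 12.6 kcal/mol at B3LYP/def2-SVP against 7.4 kcal/mol at B3LYP-D3(BJ)/def2-SVP, 5.2 kcal/mol apart; with the median added 6.3 kcal/mol, 1.1 kcal/mol apart: within the allowance. This step belongs to the 143 steps counted.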